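The question: what barriers do the four ways of joining `CC=[N+]=[N-]` and `C=C(C)OC` into a five-membered ring have, and what sets their transition states apart?

In `C[CH:8]=[N+:5]=[N-:1]`, C8 carries a methyl group and one hydrogen and is bonded to N5, the central nitrogen with the formal positive charge; N1, at the far end, bears the formal negative charge. In `CO[C:7](C)=[CH2:9]`, the alkene carbon C7 carries a methoxy group and a methyl group, while C9 is a methylene end. C8 and N1 are the two atoms that take up new bonds, and C7 and C9 are the two carbons they can reach. Each of these ends can meet either alkene carbon, and that is the fork.

Path 3 is drawn as `C[CH:8]=[N+:5]=[N-:1].CO[C:7](C)=[CH2:9]>>CO[C@@:7]1(C)[C@H:8](C)[N:5]=[N:1][CH2:9]1`: the new bonds are C8-C7 and N1-C9, and the methoxy-bearing C7 ends up bonded to C8 in `CO[C@:7]1(C)[CH2:9][N:1]=[N:5][C@H:8]1C`. Path 4 makes the same two bonds and gives `CO[C@@:7]1(C)[CH2:9][N:1]=[N:5][C@H:8]1C`, with the other configuration at C7. Path 2 is drawn as `C[CH:8]=[N+:5]=[N-:1].CO[C:7](C)=[CH2:9]>>CO[C@@:7]1(C)[N:1]=[N:5][C@H:8](C)[CH2:9]1`: here C8-C9 and N1-C7 form, and C7 ends up bonded to N1 in `CO[C@:7]1(C)[CH2:9][C@@H:8](C)[N:5]=[N:1]1`. Path 1 makes those same two bonds and gives `CO[C@@:7]1(C)[CH2:9][C@@H:8](C)[N:5]=[N:1]1`, again with the other configuration at C7. Whichever way the ring closes, C8-N5 drops to a single bond and C7-C9 drops to a single bond, and N1 and N5 end up doubly bonded inside the ring. At each transition state the reacting atoms form a ring of five atoms.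

Three things are open. How far have the new bonds come at each transition state? How high does each barrier stand from the common zero? Does either pair, or either member of a pair, stand apart?

For the energies below, unless the sentence names something else, read every energy as electronic energy at ωB97M-V/def2-TZVP on geometries from B3LYP-D3(BJ)/def2-SVP in the gas phase and every barrier as measured from the separated molecules. For the progress of the bonds, by bond order is meant the Wiberg bond order in the IAO basis, at B3LYP-D3(BJ)/def2-SVP.

Take path 3, with C8-C7 and N1-C9 as the bonds to follow. C8-C7 has made 37% of its change in bond order at the transition state of path 3, and N1-C9 has made 35% of its change in bond order. On average the two forming bonds stand at 36% of their change in bond order. Path 3 has a barrier of 18.7 kcal/mol in electronic energy above the separated molecules at B3LYP-D3(BJ)/def2-SVP in the gas phase on path 3.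

Path 4 forms the same bonds with the other configuration at C7. C8-C7 has made 38% of its change in bond order at the transition state of path 4, and N1-C9 has made 34% of its change in bond order. On average the two forming bonds stand at 36% of their change in bond order. Path 4 has a barrier of 17.3 kcal/mol in electronic energy above the separated molecules at B3LYP-D3(BJ)/def2-SVP in the gas phase on path 4.

The other pair brings C8 to the methylene end C9 and N1 to C7. C8-C9 has made 35% of its change in bond order at the transition state of path 2, and N1-C7 has made 26% of its change in bond order. On average the two forming bonds stand at 31% of their change in bond order. Path 2 has a barrier of 16.7 kcal/mol in electronic energy above the separated molecules at B3LYP-D3(BJ)/def2-SVP in the gas phase on path 2.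

Path 1 differs from path 2 in the configuration at C7 alone. C8-C9 has made 35% of its change in bond order at the transition state of path 1, and N1-C7 has made 26% of its change in bond order. On average the two forming bonds stand at 30% of their change in bond order. Path 1 has a barrier of 16.5 kcal/mol in electronic energy above the separated molecules at B3LYP-D3(BJ)/def2-SVP in the gas phase on path 1.

Where does each barrier stand in the row of four? In rising order of the barrier in electronic energy above the separated molecules at ωB97M-V/def2-TZVP//B3LYP-D3(BJ)/def2-SVP in the gas phase: path 1, 20.8 kcal/mol, and path 2, 20.9 kcal/mol, and path 4, 21.3 kcal/mol, about the same; path 3, 22.5 kcal/mol. The four barriers cover a range of 1.7 kcal/mol between the lowest and the highest value of the barrier in electronic energy above the separated molecules at ωB97M-V/def2-TZVP//B3LYP-D3(BJ)/def2-SVP in the gas phase in the series.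

What of the pair that forms C8-C9 and N1-C7? The barrier in electronic energy above the separated molecules at ωB97M-V/def2-TZVP//B3LYP-D3(BJ)/def2-SVP in the gas phase of path 1 and that of path 2 lie 0.1 kcal/mol apart, which counts as about the same, and path 1 and path 2 lie too close to name a winner. Across the two pairs, the barrier in electronic energy above the separated molecules at ωB97M-V/def2-TZVP//B3LYP-D3(BJ)/def2-SVP in the gas phase of path 4 and that of path 1 lie 0.5 kcal/mol apart, which counts as about the same. For the remaining member, the barrier in electronic energy above the separated molecules at ωB97M-V/def2-TZVP//B3LYP-D3(BJ)/def2-SVP in the gas phase of path 3 lies 1.7 kcal/mol above that of path 1.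

What do the four products give? In rising order of the reaction energy in electronic energy between the separate, relaxed molecules of the two sides at ωB97M-V/def2-TZVP//B3LYP-D3(BJ)/def2-SVP in the gas phase: path 1, -38.8 kcal/mol, and path 2, -38.3 kcal/mol, about the same; path 3, -34.0 kcal/mol, and path 4, -33.8 kcal/mol, about the same.

Where on the way to the ring does each saddle point stand? The transition state is early in all four paths. And how evenly do the two forming bonds share the change there? In rising order of the synchronicity at the transition state: path 1, 0.85, and path 2, 0.85, about the same; path 4, 0.95, and path 3, 0.96, about the same.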